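In `COC(=O)[C:6]#[N+:1][N-:5]C.CS(=O)(=O)[C:9](C)=[CH2:2]>>COC(=O)[C:6]1=[N:1][N:5](C)[C@@:9](C)(S(C)(=O)=O)[CH2:2]1`, an ester group sits on C6, a methyl group sits on N5, and C9 carries both a methyl group and a methylsulfonyl group, while C2 is a bare methylene end. N1 lies between C6 and N5 and bears no substituent. C2 and C9 are joined by the double bond of the alkene.

As drawn, from left to right, this step is a 1,3-dipolar cycloaddition of a nitrile imine to an alkene.

Partner A is `C[N-:5][N+:1]#[C:6]C(=O)OC`, which bears N1, N5 and C6, and partner B is `[CH2:2]=[C:9](C)S(C)(=O)=O`, which bears C2 and C9. Two bonds form, C6-C2 and N5-C9, while C2-C9 drops to a single bond and N1-C6 drops from a triple to a double bond. The product is a five-membered ring, in which C9 bears N5, C2, the methyl group and the sulfonyl group.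

The forecaster reasoned that the sulfonyl group would draw electron density from the double bond. It reasoned that the largest empty-orbital coefficient would then lie on C2. The forecaster thought C6 would remain the more nucleophilic terminus of the dipole. From this it expected C6-C2 to be the bond further along at the transition state. The forecaster judged C9 to be the more electron-rich alkene carbon, and it expected the two groups there to hold N5 back. N5-C9 should then still be the longer of the two forming bonds at that point. For the barrier, the forecaster reasoned that a nitrile imine would be a reactive dipole toward an alkene of this kind. It thought the ester on the dipole would blunt the electronic match, and it expected C9 to add a further cost.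

Now the transition state itself. The calculation locates a saddle point with a single imaginary frequency of 262i cm-1. The two forming bonds there stand at 2.24 Å for C6-C2 and 2.53 Å for N5-C9 at the transition state, and the product end has C6-C2 measuring 1.51 Å at the product end of the path and N5-C9 measuring 1.46 Å. The blind forecast of 2.15 Å for C6-C2 at the transition state came out 0.09 Å too short, which counts as a hit. Turning to the nitrogen-carbon contact, the forecast of 2.45 Å for N5-C9 came out 0.08 Å too short, which counts as a hit.

To follow the bonds beyond their lengths, note that the bond orders are of Wiberg's kind, in the IAO basis and the charges are IAO charges, at B3LYP-D3(BJ)/def2-SVP. The saddle point shows a bond order of 0.27 for C6-C2 at the transition state and a bond order of 0.16 for N5-C9. C6-C2 has made 25% of its change in bond order, and N5-C9 has made 15% of its change in bond order. Along the path N5-C9 lags behind C6-C2. On the standing of the two bonds at the saddle point, the blind forecast that C6-C2 would be further along than N5-C9 at the transition state has the numbers leaning its way: they put C6-C2 ahead, though not by enough on every measure for a firm call. On average the two forming bonds stand at 20% of their change in bond order at the transition state. For the path as a whole, the path has a single stage, and the saddle point is early.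

Which partner gives electrons? In the calculation, partner A has given up 0.08 e of charge at the transition state, and partner B has taken up 0.08 e of charge at the transition state.

The energies come next, and unless the sentence names something else, read every energy as electronic energy at ωB97M-V/def2-TZVP on geometries from B3LYP-D3(BJ)/def2-SVP in the gas phase and every barrier as measured from the separated molecules. In the frontier orbitals, the gap from the HOMO of partner B to the LUMO of partner A at B3LYP-D3(BJ)/def2-SVP, 6.5 eV, is larger than the gap from the HOMO of partner A to the LUMO of partner B at B3LYP-D3(BJ)/def2-SVP, 5.6 eV. What does it cost to bend each partner into shape? Here the electronic distortion energy of partner B at B3LYP-D3(BJ)/def2-SVP in the gas phase, 4.2 kcal/mol, is smaller than that of partner A, 9.7 kcal/mol. Against that cost stands an electronic interaction energy of -21.0 kcal/mol between the two distorted partners at the transition state at B3LYP-D3(BJ)/def2-SVP in the gas phase.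

How high is the climb? The calculation gives a 0.6 kcal/mol barrier at ωB97M-V/def2-TZVP//B3LYP-D3(BJ)/def2-SVP in the gas phase, in electronic energy, above the separated molecules. Beside it stands a 7.3 kcal/mol barrier at ωB97M-V/def2-TZVP//B3LYP-D3(BJ)/def2-SVP in the gas phase, in electronic energy, above the complex of the two partners. The blind forecast of 11.0 kcal/mol for the barrier in electronic energy above the separated molecules at ωB97M-V/def2-TZVP//B3LYP-D3(BJ)/def2-SVP in the gas phase came out 10.4 kcal/mol too high. The step ends with a -73.9 kcal/mol reaction energy at ωB97M-V/def2-TZVP//B3LYP-D3(BJ)/def2-SVP in the gas phase, in electronic energy, between the separate, relaxed molecules of the two sides.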